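The step as drawn is `O=[C:8]=[C:7](Cl)Cl.N#CC[C:1]#[C:2]C(F)(F)F>>N#CC[C:1]1=[C:2](C(F)(F)F)[C:7](Cl)(Cl)[C:8]1=O`. In the left molecule, C7 carries two chlorine atoms and is double-bonded to C8, and C8 is double-bonded to oxygen. In the other molecule, C1 and C2 are joined by a triple bond; C1 carries a methylene group that ends in a cyano group, and C2 carries a trifluoromethyl group. As drawn, from left to right, this step is a [2+2] cycloaddition of a ketene with an alkyne to a cyclobutenone. Partner A is `O=[C:8]=[C:7](Cl)Cl`, which bears C7 and C8, and partner B is `N#CC[C:1]#[C:2]C(F)(F)F`, which bears C1 and C2.

What has to change? Two bonds form, C7-C2 and C8-C1. C7-C8 drops to a single bond, and C1-C2, drawn triple on the left, is drawn double on the right. The product holds a four-membered ring. On that ring, the two chlorine atoms remain on C7, the oxygen remains on C8, and the trifluoromethyl group sits on C2, next to C7.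

How long are the two new bonds at the transition state? The optimised structure has lengths of 2.89 Å for C7-C2 and 1.78 Å for C8-C1 at the transition state. The ring has C7-C2 at 1.52 Å at the product end of the path and C8-C1 at 1.50 Å.

To follow the bonds from here on, note that by bond order is meant the Wiberg bond order in the IAO basis, by charge the IAO charge, at B3LYP-D3(BJ)/def2-SVP. Has one of the two new bonds come further than the other? The bond order of C7-C2 at the transition state, 0.13, is smaller than that of C8-C1, 0.49, and at the transition state, C7-C2 is less advanced than C8-C1. In progress along the path, C7-C2 stands at 13% of its change in bond order at the transition state, while C8-C1 stands at 50% of its change in bond order.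

Where does that place the saddle point between the two ends? The two forming bonds have made 32% of their change in bond order on average, and the transition state is early.

Which partner gives electrons to the other at this point? Partner B has given up 0.14 e of charge at the transition state, and partner A has taken up 0.14 e of charge at the transition state. Two orbital pairings stand open between the molecules, and the gap from the HOMO of partner A to the LUMO of partner B at B3LYP-D3(BJ)/def2-SVP, 5.7 eV, is smaller than the gap from the HOMO of partner B to the LUMO of partner A at B3LYP-D3(BJ)/def2-SVP, 6.3 eV.

How high is the climb to this structure? What follows is electronic energy at ωB97M-V/def2-TZVP on geometries from B3LYP-D3(BJ)/def2-SVP in the gas phase, with each barrier counted from the separated molecules, wherever nothing else is named. The calculation gives a barrier of 24.8 kcal/mol at ωB97M-V/def2-TZVP//B3LYP-D3(BJ)/def2-SVP in the gas phase, in electronic energy, above the separated molecules.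

What does it cost to bend each partner into shape, and what comes back from their contact? The 23.2 kcal/mol of electronic energy to distort partner A, the 7.7 kcal/mol of electronic energy to distort partner B and the electronic interaction energy of -14.9 kcal/mol between them add up to the barrier of 16.0 kcal/mol in electronic energy above the separated molecules at B3LYP-D3(BJ)/def2-SVP in the gas phase.

Where does the step end? The step ends with a -55.9 kcal/mol reaction energy at ωB97M-V/def2-TZVP//B3LYP-D3(BJ)/def2-SVP in the gas phase, in electronic energy, between the separate, relaxed molecules of the two sides.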